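Groups on the reacting atoms, straight from the drawing: `[CH:9]#[N+:1][NH-:2].COC[C:5]#[N:7]>>COC[c:5]1[nH:2][n:1][cH:9][n:7]1`. One molecule is a three-atom chain with a hydrogen at each end. C9 carries one hydrogen and a triple bond to N1, N1 bears the formal positive charge, and N2, joined to N1, carries one hydrogen and the formal negative charge. The other molecule is a small ether with a cyano group: a methoxy group sits on a methylene carbon, and that methylene carbon is attached to C5, which has its triple bond to N7. N7 carries no substituent. Two bonds form in this step: the chain's carbon end bonds to the cyano nitrogen as C9-N7 forms, and its nitrogen end bonds to the cyano carbon as N2-C5 forms. No bond breaks as drawn; C9-N1 and N7-C5, triple in the reactants, end as ring bonds. What is new is a five-membered ring of carbon and nitrogen atoms with no formal charges, C5 now bearing the ether side chain as a ring substituent. 55 reactions that we have computed ourselves make up a card (the numbers of one class's reactions, counted together) of this reaction's class: each is, as drawn, a 1,3-dipolar cycloaddition of a nitrile imine to a nitrile; these reactions all pair a nitrile imine with a nitrile whose cyano group stands on a saturated carbon or an aromatic ring, a cyanoformate ester, a carbamoyl cyanide, a sulfonyl cyanide, or an N,N-disubstituted cyanamide. Electronic energies throughout, at ωB97M-V/def2-TZVP//B3LYP-D3(BJ)/def2-SVP in the gas phase; barriers are measured from the separated molecules. The barriers on the card centre on a median of 5.7 kcal/mol and, for eight of ten, stay between 2.1 kcal/mol and 8.5 kcal/mol. With each member left out in turn, the median of the others misses its barrier by 2.3 kcal/mol on the mean and comes within two kcal/mol for 47% of them. For this reaction, left out of the count, the card says 5.6 kcal/mol. The calculation on this reaction itself puts the barrier at 7.1 kcal/mol. Held against the range that eight in ten of the card's barriers fill, this barrier lies inside it. The estimate stands 1.5 kcal/mol too low, which is smaller than the 2.3 kcal/mol that the card errs by on the mean. At the saddle point, C9-N7: between 1.96 Å and 2.38 Å in eight of ten of the card's reactions, 2.11 Å by the card's estimate, 2.09 Å in the calculation; N2-C5: between 2.14 Å and 2.70 Å in eight of ten of the card's reactions, 2.34 Å by the card's estimate, 2.31 Å in the calculation. N2-C5 is the longer of the two forming bonds in the card's estimate and in the calculation alike.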